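Look first at what sits on and around the reacting atoms in `c1ccc([C:1]#[N+:7][N-:5][C:6]2=[C:8]([CH3:2])CCC2)cc1>>c1ccc(/[CH:1]=[N:7]/[N:5]=[C:6]2/CCC[C:8]2=[CH2:2])cc1`. C1, the nitrile carbon, carries a phenyl group and a triple bond to N7, and N7 bears the positive formal charge. N5, the next nitrogen along the chain, bears the negative formal charge and is attached to C6. C6 and C8 are the two ends of a carbon-carbon double bond, and each of them also carries a methylene group of the ring. That ring has five members as drawn. C8 carries the methyl carbon C2, and H2 is one of the three hydrogens on C2.

As drawn, from left to right, this step is a [1,6] shift of hydrogen from a methyl group, cis to the dipole on the far carbon of the vinyl group, to the nitrile carbon of an N-vinyl nitrile imine, giving an azine. This shift is one of two rival steps of this nitrile imine, and this calculation does not show it to beat the other, ring closure to a 4H-pyrazole.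

H2 starts on C2 and ends on C1, and the chain between those two carbons runs through C8, C6, N5 and N7. The H2-C2 bond breaks and the H2-C1 bond forms. C1 in the product carries the former H2 and the phenyl group. C2-C8 rises to a double bond, which makes C2 a methylene end outside the ring, with two hydrogens left on it. C8-C6 drops to a single bond, and C6-N5 rises to a double bond. N7-C1, a triple bond in the reactant, is a double bond in the product. The product carries neither of the two formal charges of the reactant.

No structure was relaxed in a solvent model: each such model acts on the gas-phase geometries as they are; barriers are heights above the reactant at its lowest located minimum; the level is B3LYP-D3(BJ)/def2-SVP throughout, and the kind of energy is electronic. The barrier of this step is 25.4 kcal/mol in the gas phase, 25.0 kcal/mol in a conductor-like polarizable continuum model of toluene: a change of -0.4 kcal/mol. With 99 steps of this class counted, a median shift of -0.3 kcal/mol is found, and a span of -0.5 kcal/mol to -0.1 kcal/mol for eight of ten; this step is one of the counted; it lies within that span. Turning to a further step of this class, the barrier in the gas phase less 0.3 kcal/mol serves as the estimate of the one in the conductor-like model of toluene, in most cases within 0.2 kcal/mol, the span's greatest distance from the median; the margin takes up the spread of the shift: how near a continuum model comes to a real solvent is another matter; more than half of the median shift is margin here (0.2 kcal/mol of 0.3 kcal/mol): the direction carries to a further step, the size much less so. Worked through for this step, 25.4 kcal/mol less 0.3 kcal/mol equals 25.1 kcal/mol; the calculation in the conductor-like model of toluene gives 25.0 kcal/mol, and that leaves 0.1 kcal/mol, inside the margin; with nothing taken off the gap would be 0.4 kcal/mol.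

How often such an estimate holds was counted on some computed cases of the class; for further cases it may hold less often.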